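Look at the reaction on the board with me: `[CH2:9]=[CH2:2].NC[CH:3]([OH:6])[CH3:4]>>[CH3:9][CH2:2][CH3:4].NC[CH:3]=[O:6]`. The forecaster thought a single cyclic event would carry H6 to C9 and C4 to C2 at once, with no intermediate. Partner A is `[CH3:4][CH:3]([OH:6])CN`, which bears C3, C4, O6 and H6, and partner B is `[CH2:9]=[CH2:2]`, which bears C2 and C9.

Now read the structures yourself. H6 leaves O6 and C4 leaves C3, so C9-H6 and C2-C4 form while O6-H6 and C3-C4 break. C3-O6 rises to a double bond and C2-C9 drops to a single bond. You can trace the reacting atoms around a ring of six atoms at the transition state: C9, C2, C4, C3, O6 and H6.

How hard should this be? The forecaster reasoned that C4 would be the trouble. It reasoned that a hydrogen could bridge two atoms at small cost. It argued that a saturated carbon would need a long, poorly overlapping bond at the saddle point. The forecaster judged that the aminomethyl group on C3 would help only marginally. Ethylene was thought to offer no polar assistance. The forecaster concluded that this alkyl migration would be far harder than a hydrogen shift.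

And the breaking bonds? The forecaster reasoned that C3-C4 would stretch well beyond a normal single bond, since carbon transfer would demand substantial breaking before C2-C4 could take hold. It reasoned that O6-H6 would be partly broken with H6 sitting between O6 and C9. Where on the path should the saddle point lie? The forecaster reasoned that a large barrier with a moderately exothermic outcome would put it midway.

Now you can open the calculation. What follows is electronic energy at ωB97M-V/def2-TZVP on geometries from B3LYP-D3(BJ)/def2-SVP in the gas phase wherever nothing else is named, with each barrier counted from the complex of the two partners. How high is the climb? It comes out as a barrier of 90.4 kcal/mol in electronic energy above the complex of the two partners at ωB97M-V/def2-TZVP//B3LYP-D3(BJ)/def2-SVP in the gas phase. The blind forecast of 70.0 kcal/mol for the barrier in electronic energy above the complex of the two partners at ωB97M-V/def2-TZVP//B3LYP-D3(BJ)/def2-SVP in the gas phase lies 20.4 kcal/mol under the calculated value. For the whole step, the calculation reports a reaction energy in electronic energy between the minima at the two ends of the path at ωB97M-V/def2-TZVP//B3LYP-D3(BJ)/def2-SVP in the gas phase that comes to -12.0 kcal/mol.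

Next, take the geometry, starting with the carbon-carbon bond that breaks. It goes from C3-C4 at 1.53 Å at the reactant end of the path to C3-C4 at 2.18 Å at the transition state. The forecast of 2.20 Å for C3-C4 is 0.02 Å longer than the calculated value and counts as a hit. Now turn to the bond between oxygen and hydrogen, which goes from O6-H6 at 0.97 Å at the reactant end of the path to O6-H6 at 1.27 Å at the transition state. The forecast of 1.30 Å for O6-H6 is 0.03 Å longer than the calculated value and counts as a hit.

What about the new bonds? The bond to hydrogen goes from C9-H6 at 1.29 Å to C9-H6 at 1.10 Å at the product end of the path. The new carbon-carbon bond goes from C2-C4 at 2.30 Å at the transition state to C2-C4 at 1.53 Å at the product end of the path.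

So how far has each bond come? You need one convention here: bond orders are Wiberg bond orders in the IAO basis and charges are IAO charges, at B3LYP-D3(BJ)/def2-SVP. At the saddle point, the optimised structure has O6-H6 with a bond order of 0.37 at the transition state and C3-C4 with a bond order of 0.45. For the new bonds it has C9-H6 with a bond order of 0.48 and C2-C4 with a bond order of 0.43. The two bonds that keep their atoms show C3-O6 with a bond order of 1.42 and C2-C9 with a bond order of 1.39. Measured as progress, O6-H6 has covered 56% of the way to its product bond order, and C3-C4 has covered 56% of the way to its product bond order. At the transition state, O6-H6 and C3-C4 are about equally far along. On the forming side, C9-H6 has covered 50% of the way to its product bond order at the transition state, and C2-C4 has covered 42% of the way to its product bond order. Over the whole set, on average the four forming and breaking bonds stand at 51% of their change in bond order, and the calculation gives a synchronicity of 0.93 at the transition state. The blind forecast that the transition state would be central holds: the transition state is central.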